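What sits on the reacting atoms? The diene `[CH2:9]=[CH:2][C:1](=[CH2:8])Br` carries a bromine on C1, an inner carbon of its chain, and ends in the methylene groups C8 and C9. The partner `O=C1C=CC(=O)[C:5](F)=[CH:6]1` is a six-membered ring with two carbonyl groups. Its reacting pair of carbons is C5, which bears a fluorine, and C6, which bears a hydrogen, and each of the two stands next to a carbonyl carbon.

Which bonds must change? C9-C6 forms and C8-C5 forms. C2-C1 rises to a double bond. C9-C2 drops to a single bond, C1-C8 drops to a single bond, and C6-C5 drops to a single bond. The product `O=C1C=CC(=O)[C@@:5]2(F)[CH2:8][C:1](Br)=[CH:2][CH2:9][C@@H:6]12` holds a new six-membered ring fused to the old one. C5 ends with four substituents other than hydrogen, the fluorine among them. The reacting atoms form a ring of six atoms at the transition state, and the path is the endo one.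

How high would one put the climb from the structures alone? The forecaster reasoned that a ring alkene flanked by two carbonyl groups should pair well with this diene. It thought that the bromine on the inner carbon would leave the barrier about where an unsubstituted diene would have it. The fluorine was expected to act both ways: it should resist bond formation at a carbon that already carries it, and it should also make the alkene readier to react. For the reaction energy the forecaster argued that trading two pi bonds for two sigma bonds should release much energy, and that the fluorine at the quaternary centre would take a little of it away.

What convention do the energies follow? Throughout, energies are given in electronic energy at ωB97M-V/def2-TZVP//B3LYP-D3(BJ)/def2-SVP in the gas phase, unless something else is named, and a barrier is counted from the separated molecules.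

How high is the saddle point? The calculation finds a barrier in electronic energy above the separated molecules at ωB97M-V/def2-TZVP//B3LYP-D3(BJ)/def2-SVP in the gas phase that comes to 15.3 kcal/mol. Concerning this height, the blind forecast of 14.0 kcal/mol for the barrier in electronic energy above the separated molecules at ωB97M-V/def2-TZVP//B3LYP-D3(BJ)/def2-SVP in the gas phase was 1.3 kcal/mol too low, which counts as a hit.

Where does the product lie? The two sides are separated by a reaction energy of -46.9 kcal/mol in electronic energy between the separate, relaxed molecules of the two sides at ωB97M-V/def2-TZVP//B3LYP-D3(BJ)/def2-SVP in the gas phase. The blind forecast of -35.0 kcal/mol for the reaction energy in electronic energy between the separate, relaxed molecules of the two sides at ωB97M-V/def2-TZVP//B3LYP-D3(BJ)/def2-SVP in the gas phase was 11.9 kcal/mol too high.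

What do other levels make of the same geometries? Side by side, on the geometries optimised at B3LYP-D3(BJ)/def2-SVP, the saddle point's and those of the minima on both sides, the barrier in electronic energy above the separated molecules in the gas phase comes to 8.4 kcal/mol at B3LYP-D3(BJ)/def2-SVP, 8.1 kcal/mol at B3LYP-D3(BJ)/6-31G(d), 14.8 kcal/mol at M06-2X/def2-TZVP, 6.6 kcal/mol at PBE0-D3(BJ)/def2-SVP and 15.3 kcal/mol at ωB97M-V/def2-TZVP. For the first of the shifts, set against B3LYP-D3(BJ)/def2-SVP, B3LYP-D3(BJ)/6-31G(d)//B3LYP-D3(BJ)/def2-SVP moves the barrier, counted from the separated molecules, by 0.3 kcal/mol, which counts as about the same, both in electronic energy in the gas phase. Set against B3LYP-D3(BJ)/def2-SVP, M06-2X/def2-TZVP//B3LYP-D3(BJ)/def2-SVP raises the barrier, counted from the separated molecules, by 6.4 kcal/mol, both in electronic energy in the gas phase. Set against B3LYP-D3(BJ)/def2-SVP, PBE0-D3(BJ)/def2-SVP//B3LYP-D3(BJ)/def2-SVP lowers the barrier, counted from the separated molecules, by 1.8 kcal/mol, both in electronic energy in the gas phase.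

What does a surrounding medium do? For toluene, going from the gas phase to a conductor-like polarizable continuum model of toluene at B3LYP-D3(BJ)/def2-SVP, in electronic energy, moves the barrier, counted from the separated molecules, by 0.5 kcal/mol, which counts as about the same, and going from the gas phase to the SMD (solvation model based on density) continuum model of toluene at B3LYP-D3(BJ)/def2-SVP, in electronic energy, moves the barrier, counted from the separated molecules, by 0.1 kcal/mol, which counts as about the same. For acetonitrile, going from the gas phase to a conductor-like polarizable continuum model of acetonitrile at B3LYP-D3(BJ)/def2-SVP, in electronic energy, moves the barrier, counted from the separated molecules, by 0.9 kcal/mol, which counts as about the same, and going from the gas phase to the SMD (solvation model based on density) continuum model of acetonitrile at B3LYP-D3(BJ)/def2-SVP, in electronic energy, moves the barrier, counted from the separated molecules, by 1.0 kcal/mol, which counts as about the same.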